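In the reaction as drawn, `COC(=O)[N-:8][N+:9](C)=[CH2:2].NC(=O)[CH:5]=[CH2:1]>>COC(=O)[N:8]1[N:9](C)[CH2:2][CH2:1][C@H:5]1C(N)=O`, a methoxycarbonyl group sits on N8 and a primary amide group sits on C5. As drawn, from left to right, this step is a 1,3-dipolar cycloaddition of an azomethine imine to an alkene. In `COC(=O)[N-:8][N+:9](C)=[CH2:2]` the chain of N8, N9 and C2 carries two formal charges: N8 bears the negative charge and N9 the positive one. N8 has two neighbours, N9 and the carbonyl carbon of the methoxycarbonyl group, and it bears no hydrogen. N9 carries a methyl group and is joined to C2 by a double bond. C2 is a methylene end, with two hydrogens. The alkene `NC(=O)[CH:5]=[CH2:1]` is a terminal one. C1 is its methylene end, also with two hydrogens, while C5 bears one hydrogen and the carbonyl carbon of the amide group. The amide nitrogen carries two hydrogens. Each end of the three-atom chain meets one end of the alkene: the methylene end C2 meets the methylene end C1, and N8 meets the substituted carbon C5. Two bonds form in this step, C2-C1 and N8-C5. C2-N9 drops to a single bond, and C1-C5 drops to a single bond. The product `COC(=O)[N:8]1[C@H:5](C(N)=O)[CH2:1][CH2:2][N:9]1C` holds a new five-membered ring of N8, N9, C2, C1 and C5, and it has lost both formal charges. C5 is now a stereocentre, with N8, C1, the amide group and one hydrogen around it. The saddle point of this step has the exo shape, with the amide carbonyl group s-cis to the reacting C1-C5 double bond. Counted from the complex of the two partners: electronic energies, gas phase, geometries from B3LYP-D3(BJ)/def2-SVP throughout. The two molecules first bind to a complex that lies 10.9 kcal/mol below them at B3LYP-D3(BJ)/def2-SVP; the saddle point lies above that complex and 6.6 kcal/mol below the separated molecules: hence the barriers here count from the complex. One caution: in a basis of this size each partner borrows the other's basis functions once the two are close, which lowers the complex and the transition state by a few kcal/mol against the separated molecules (basis-set superposition). Between B3LYP-D3(BJ)/def2-SVP and ωB97M-V/def2-TZVP this step's barrier moves by +2.7 kcal/mol: from 4.3 kcal/mol to 7.0 kcal/mol. Over 133 steps of the class, computed alike, that change has a median of +3.7 kcal/mol; its middle eight tenths run from +2.5 kcal/mol to +4.4 kcal/mol: this step lies inside that span. In eight of ten or more of these steps the class's median, added to the barrier at B3LYP-D3(BJ)/def2-SVP, gave the barrier at ωB97M-V/def2-TZVP to within 1.2 kcal/mol: on a next step of the class computed alike allow for that much. This step's own sum, 8.0 kcal/mol, misses its barrier at ωB97M-V/def2-TZVP by 1.0 kcal/mol: within the allowance; without the median added the miss is 2.7 kcal/mol; this step is one of the 133 steps counted.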